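Start with the hydrogen that changes partners, and watch it leave carbon for the metal: `[Pd:1]([Br:3])(<-[C:6]1N(CCN1c1c(cc(C)cc1C)C)c1c(C)cc(C)cc1C)[C@H:5](C(=O)OC)[CH2:4]c1cc2c(cc1OC)[nH]c(C)c(C#CCCCC)c2=O>>[PdH:1]<-1(<-[C:6]2N(CCN2c2c(cc(cc2C)C)C)c2c(C)cc(C)cc2C)(<-[CH:5](=[CH:4]1c1cc2c(c(c(C)[nH]c2cc1OC)C#CCCCC)=O)C(OC)=O)[Br:3]` In the drawing Pd1-H4 forms while C4-H4 breaks; C4 joins Pd1 as part of the bound alkene. The drawing shows a beta-hydride elimination at palladium. Keep the atom labels in view as you follow the walk with me. A neural network potential named OrbMol v2 gave both geometries and energies. Now read the drawing slowly, from the metal outward. An arrow shows a ligand atom that lends electrons to the metal, and neighbouring carbons with arrows are held side-on as one unit. What sits on the metal? At the start Pd1 carries a dimesityl imidazolidinylidene carbene and bromide. Then comes the organic chain, attached through C5, which carries a methyl ester. Its neighbour C4 carries H4 and a pair of fused six-membered rings. One of those rings holds a nitrogen with its hydrogen, a ring ketone, a methyl group and a hexynyl chain; the other holds a methoxy group. Now turn to the end of the step. There Pd1 keeps Br3 and the carbene at C6, has gained H4, and holds C5 and C4 together as an alkene.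

What does the drawing leave open? Does H4 already touch the metal before the step begins? The drawing leaves it out, but at the start H4 and C4 are already held by Pd1, an agostic contact. Where do the groups stand around Pd1? At the start C5 stands across Pd1 from C6, at the end the former H4 from Br3; forms with the ligands rearranged were not computed. And what about the alkene itself? At the end the two groups on the bound alkene stand on opposite sides of the double bond.

Now let us take the shape, bond by bond. What happens to the bond that goes? C4-H4 moves from 1.24 Å in the starting form to 1.66 Å at the top of the barrier. And the bond that comes? Pd1-H4 is 1.56 Å at the top of the barrier and 1.54 Å in the final form. How does the carbon that gives up its hydrogen sit against the metal? In the starting form Pd1-C4 is 2.27 Å, at the top of the barrier 2.23 Å. Look next at the carbon that began as the metal's partner. In the starting form Pd1-C5 is 2.05 Å, at the top of the barrier 2.13 Å, in the final form 2.24 Å. What about the link between the two carbons? C5-C4 is 1.48 Å in the starting form, 1.41 Å at the top of the barrier and 1.37 Å in the final form. Finish the tour with the remaining ligands. In the starting form Pd1-C6 is 2.04 Å, at the top of the barrier 2.01 Å, in the final form 1.98 Å. Pd1-Br3 runs from 2.44 Å through 2.49 Å at the top of the barrier to 2.54 Å.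

Now we come to the energies, and you need their origin in mind before you read them. OrbMol v2 imitates ωB97M-V/def2-TZVPD, and a small network taught at that level on similar steps corrected the electronic energies. Here is the convention for the figures that follow. The scale is gas-phase electronic energy, from the starting minimum, if nothing else is said. The step passes through a saddle point 2.4 kcal/mol above the start in electronic energy and costs 1.9 kcal/mol as the free energy of activation at 298 K and one atmosphere (low modes treated after Grimme). One starting conformer lies behind the barrier. Where does the step end? The end lies 1.2 kcal/mol below the start in electronic energy. In free energy at 298 K the end lies at 0.1 kcal/mol against the start. The thermal terms come from the uncorrected potential. How far can you lean on these figures? In one direction, forward or back, the barrier is near the error of the method. Electronic energies contain no zero-point energy, and a hydrogen moves in this step. And the rest of the cycle? Only this one step of the cycle was calculated.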